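The forecaster had the drawn structures, the list of bonds that change, the method and the medium, and no number from the calculation. The drawings show this much. The reactants are carbonic acid, `O[C:8](O)=[O:9]`, and propene, `C[CH:4]=[CH2:7]`. The product is `C[C@H:4]1[C:8](O)(O)[O:9][CH2:7]1`, a ring of four atoms made of C4, C8, O9 and C7. C4 carries the methyl group, C7 is the methylene end of the alkene, and C8 keeps its two hydroxyl groups. Two new bonds are needed to close the ring: C4-C8 forms and C7-O9 forms. In the drawings C4-C7 drops to a single bond. Likewise C8-O9 drops to a single bond.

From this the forecaster reasoned that the two double bonds could not line up well for a thermal ring closure of this kind. It expected an uneven transition state with a good deal of charge separation. The forecaster thought that the carbonyl oxygen would be fed by the two hydroxyl groups and would be the end that reaches for carbon. It expected that oxygen to bond readily to the terminal carbon, and it expected positive charge on the carbon with the methyl group. The forecaster pictured the carbonyl carbon as reluctant to become tetrahedral, so it expected the carbon-carbon contact to stay long while the carbon-oxygen contact would be close to a finished bond. The forecaster judged that the product would lie above the reactants, since a small ring would be built and a well-stabilised carbonyl group would be given up. It therefore expected a late transition state that would look like the product. For a ring closure of this forbidden, charge-separated type the forecaster expected a high barrier.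

Now the calculation, geometry before energy. At the four-membered ring of reacting atoms the calculation gives lengths of 1.95 Å for C4-C8 and 1.99 Å for C7-O9 at the transition state. A word on definitions: bond orders are Wiberg bond orders in the IAO basis and charges are IAO charges, at B3LYP-D3(BJ)/def2-SVP on the data set's geometries. For the two new bonds, the bond order of C7-O9 at the transition state, 0.33, is smaller than that of C4-C8, 0.43. On how far each has come: C4-C8 has made 46% of its change in bond order at the transition state, and C7-O9 has made 35% of its change in bond order. The forecaster's expectation that the carbon-oxygen bond would be further along than the carbon-carbon bond does not hold. As an average, the two forming bonds have made 40% of their change in bond order on average. For the two former double bonds the calculation gives a C4-C7 bond order of 1.28 and a C8-O9 bond order of 1.20. The calculation also gives a synchronicity of 0.86 at the transition state. On the alkene carbons the charges come out as -0.26 e on C4 at the transition state and -0.04 e on C7. On the carbonyl atoms they are 0.67 e on C8 and -0.63 e on O9. The forecaster's expectation of positive charge on C4, the carbon with the methyl group, does not hold.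

The next question is how high the saddle point stands. On conventions: barriers are counted from the separate reactants, each as the data set optimised it on its own; unless something else is named they are given in electronic energy, in the gas phase, at B3LYP-D3/TZVP. The energies are the RGD1 data set's own, at B3LYP-D3/TZVP; the set assigned the saddle point to this reaction with a trained classifier and reports no path followed from it at a DFT level; bond orders and charges are ours, at B3LYP-D3(BJ)/def2-SVP on the data set's geometries. For the ring closure the calculation gives a 51.9 kcal/mol barrier in electronic energy at B3LYP-D3/TZVP in the gas phase (above the separate reactants, each as the data set optimised it on its own). Between the two sides it gives a reaction energy of 3.8 kcal/mol in electronic energy at B3LYP-D3/TZVP in the gas phase (between the molecules of the two sides, each as the data set optimised it on its own). For opening the ring again it gives a reverse barrier of 48.1 kcal/mol in electronic energy at B3LYP-D3/TZVP in the gas phase (above the product as the data set optimised it on its own).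

That leaves the four guesses, one at a time. On the carbon-carbon distance: the blind forecast of 2.30 Å for C4-C8 at the transition state came out 0.35 Å too long. On the carbon-oxygen distance: the forecast of 1.90 Å for C7-O9 came out 0.09 Å too short, which counts as a hit. On where the saddle point lies between the two sides: the blind forecast that the transition state would be late does not hold: the saddle point is central. On the barrier: the blind forecast of 47.0 kcal/mol for the barrier in electronic energy at B3LYP-D3/TZVP in the gas phase (above the separate reactants, each as the data set optimised it on its own) came out 4.9 kcal/mol too low. A second calculation, at the more reliable ωB97M-V/def2-TZVP//B3LYP-D3(BJ)/def2-SVP and with each molecule at its lowest located minimum, gives this step a forward barrier of 63.9 kcal/mol.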